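`FC(F)(F)[C:3]([CH:8]=[CH2:5])=[CH2:2].FC[CH:1]=[O:4]`

Start with what sits where. The diene carries a trifluoromethyl group on C3. C3 is bonded to the methylene end C2 and to C8, and C8 is bonded to the other methylene end, C5. The aldehyde carries a fluoromethyl group on its carbonyl carbon C1, and O4 is the carbonyl oxygen. The reaction as drawn is `FC(F)(F)[C:3]([CH:8]=[CH2:5])=[CH2:2].FC[CH:1]=[O:4]>>FC[C@H:1]1[CH2:5][CH:8]=[C:3](C(F)(F)F)[CH2:2][O:4]1`. As drawn, from left to right, this step is a hetero-Diels-Alder reaction of a diene with a heterodienophile.

Two bonds form: C5-C1 and C2-O4. C8-C3 rises to a double bond, while C5-C8, C3-C2 and C1-O4 each drop to a single bond. At the transition state the reacting atoms form a ring of six atoms, in the endo arrangement.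

From the structures one would expect the trifluoromethyl group on C3 to pull electron density out of the diene, which should raise the barrier. The fluoromethyl group should make the carbonyl carbon more electrophilic, and that should partly offset the first effect. The forecaster thought the carbon-oxygen pi bond would be costly to give up, so the step should release less energy than an all-carbon cycloaddition.

Now for the energies. What follows is electronic energy at ωB97M-V/def2-TZVP on geometries from B3LYP-D3(BJ)/def2-SVP in the gas phase, with each barrier counted from the separated molecules, wherever nothing else is named. For this endo path the calculation finds a barrier that comes to 20.6 kcal/mol in electronic energy above the separated molecules at ωB97M-V/def2-TZVP//B3LYP-D3(BJ)/def2-SVP in the gas phase. The blind forecast of 27.0 kcal/mol for the barrier in electronic energy above the separated molecules at ωB97M-V/def2-TZVP//B3LYP-D3(BJ)/def2-SVP in the gas phase came out 6.4 kcal/mol too high.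

Now keep the structures and change only the method. With the saddle point and the minima on both sides kept as optimised at B3LYP-D3(BJ)/def2-SVP, the barrier in electronic energy above the separated molecules in the gas phase comes to 13.9 kcal/mol at B3LYP-D3(BJ)/def2-SVP, 13.4 kcal/mol at B3LYP-D3(BJ)/6-31G(d), 16.1 kcal/mol at M06-2X/6-31G(d), 20.4 kcal/mol at ωB97X-D/6-311+G(d,p) and 20.6 kcal/mol at ωB97M-V/def2-TZVP. Each of these can be set against the level that supplied the geometries. The basis set comes first: in electronic energy in the gas phase, the change from B3LYP-D3(BJ)/def2-SVP to B3LYP-D3(BJ)/6-31G(d)//B3LYP-D3(BJ)/def2-SVP moves the barrier, counted from the separated molecules, by 0.5 kcal/mol: the two values count as about the same. Then a new functional enters: in electronic energy in the gas phase, the change from B3LYP-D3(BJ)/def2-SVP to M06-2X/6-31G(d)//B3LYP-D3(BJ)/def2-SVP raises the barrier, counted from the separated molecules, by 2.2 kcal/mol. The last swap on this list brings in another functional and basis set: in electronic energy in the gas phase, the change from B3LYP-D3(BJ)/def2-SVP to ωB97X-D/6-311+G(d,p)//B3LYP-D3(BJ)/def2-SVP raises the barrier, counted from the separated molecules, by 6.5 kcal/mol.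

Solvent comes last, with two models for each of two solvents. For the first solvent, going from the gas phase to a conductor-like polarizable continuum model of toluene at B3LYP-D3(BJ)/def2-SVP, in electronic energy, moves the barrier, counted from the separated molecules, by 0.8 kcal/mol: the two values count as about the same. Its second model is next: going from the gas phase to the SMD (solvation model based on density) continuum model of toluene at B3LYP-D3(BJ)/def2-SVP, in electronic energy, moves the barrier, counted from the separated molecules, by 0.4 kcal/mol: the two values count as about the same. For the other solvent, going from the gas phase to a conductor-like polarizable continuum model of acetonitrile at B3LYP-D3(BJ)/def2-SVP, in electronic energy, raises the barrier, counted from the separated molecules, by 1.5 kcal/mol. Its second model closes the series: going from the gas phase to the SMD (solvation model based on density) continuum model of acetonitrile at B3LYP-D3(BJ)/def2-SVP, in electronic energy, moves the barrier, counted from the separated molecules, by 0.7 kcal/mol: the two values count as about the same.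

That leaves where the step leads. The path ends with a reaction energy of -27.0 kcal/mol in electronic energy between the minima at the two ends of the path at ωB97M-V/def2-TZVP//B3LYP-D3(BJ)/def2-SVP in the gas phase. The geometry's own level returns a reaction energy of -25.9 kcal/mol in electronic energy between the minima at the two ends of the path at B3LYP-D3(BJ)/def2-SVP in the gas phase. Next comes a reaction energy of -32.2 kcal/mol in electronic energy between the separate, relaxed molecules of the two sides at ωB97M-V/def2-TZVP//B3LYP-D3(BJ)/def2-SVP in the gas phase. The blind forecast of -22.0 kcal/mol for the reaction energy in electronic energy between the separate, relaxed molecules of the two sides at ωB97M-V/def2-TZVP//B3LYP-D3(BJ)/def2-SVP in the gas phase came out 10.2 kcal/mol too high.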